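We begin at the amide carbon-nitrogen bond, the axis that turns in all of these drawings. The step, each time, is a turn about the carbon-nitrogen bond in an N-aryl amide. We put three such amides on the board and look first at what each axis carries. The neural network potential OrbMol v2 provided energies and structures.

First comes `[NH:2]([C:3](=[O:4])c1[nH]ncc1)[c:5]1sc2C(C)(OC(C)(C)Cc2c1C(N)=O)C`, molecule A. C3 carries O4 and a five-membered ring with two adjacent nitrogens, while N2 carries H2 and C5, a thiophene carbon. The ring neighbour of C5 holds a primary amide, and the thiophene is fused to a six-membered ring containing an oxygen and two carbons with paired methyl groups.

Next we draw `[NH:9]([C:11](c1ccc(cc1)OCc1c2c(nc(c1)C)cccc2)=[O:7])[c:8]1c(cccc1)[C@@H]1C(NC(=O)[NH:6]1)=O`, molecule B. C11 carries O7 and a benzene ring whose ether arm, across the ring, leads to a methylquinoline. N9 carries H9 and C8 of a second benzene ring, and the carbon beside C8 holds a five-membered ring with two carbonyl groups, bonded through the CH next to its N6.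

Last stands `C(C[C:15]([NH:13][c:17]1c([nH]c2-c1ssc2)=O)=[O:12])CCC(=O)c1c(cc(C)oc1=[O:16])O`, molecule C. C15 carries O12 and a methylene chain ending at a ketone, and that ketone sits on a six-membered ring bearing O16, a hydroxyl and a methyl group. N13 carries H13 and C17, a member of a five-membered lactam fused to a ring with two sulfurs.

The molecules differ in more than the groups beside the axis. We give each drawing the same treatment on the board. The potential mimics ωB97M-V in def2-TZVPD. How do the three barriers rank? Values are gas-phase electronic energy, measured from the starting form.

We find a barrier of 18.4 kcal/mol for molecule A. Each barrier comes from one starting conformer only. The second minimum of molecule A sits 9.7 kcal/mol above the first. At the start C5 of molecule A stands on the side of O4, and at the end H2 does. At the transition state C3-N2 of molecule A comes to 1.43 Å; it is 1.36 Å at the start and 1.37 Å at the end, and a turn about C5-N2 of molecule A comes with the motion.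

Turning to the second drawing, we read a climb of 12.3 kcal/mol to the saddle point for molecule B. The side of O7 of molecule B is held by C8 at the start and by H9 at the end. At the start C11-N9 of molecule B is 1.37 Å, at the transition state 1.44 Å, at the end 1.39 Å. At the start the contact H9···N6 of molecule B is 3.9 Å, at the saddle point 2.3 Å, at the end 2.5 Å, and N9-C8 of molecule B turns as well on the way. End minus start of molecule B comes to 0.6 kcal/mol, and the two count as level.

The third drawing gives us a 23.6 kcal/mol barrier for molecule C. At the start C17 of molecule C stands on the side of O12, and at the end H13 does. C15-N13 of molecule C reads 1.46 Å in the transition structure, against 1.36 Å at the start and 1.37 Å at the end. H13···O16 of molecule C reads 2.1 Å in the transition state, against 3.7 Å at the start and 2.6 Å at the end, and the group joined through N13-C17 of molecule C turns as well. The second minimum of molecule C sits 9.8 kcal/mol above the first.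

Each molecule has one computed transition state here, and more may exist. Now we line up the three climbs on the board. Ranked by rising barrier: molecule B, molecule A, molecule C.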